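The dipole `[CH:4]#[N+:3][O-:6]` carries only a hydrogen on C4, with N3 and O6 completing its three reacting atoms. In the alkene `[CH2:2]=[C:5](COC)C(=O)OC` the methylene end C2 is unsubstituted, whereas C5 bears both a methyl ester group and a methoxymethyl group. Two bonds form, C4-C2 and O6-C5, and the product `COC[C@:5]1(C(=O)OC)[CH2:2][CH:4]=[N:3][O:6]1` holds a ring of five atoms in which C5 has four non-hydrogen neighbours.

The forecaster reasoned that the ester group on C5 should make the alkene a good partner for the dipole and pull the barrier down somewhat. It thought that the two substituents on C5 would hamper the approach of O6 and work against this. The s-cis arrangement was expected to keep the ester carbonyl conjugated with the alkene during the approach. For the reaction energy, the forecaster argued that trading two pi bonds for two sigma bonds should release much energy, and that the dipole would shed its charge-separated character. It expected small losses from the conjugation given up and from the quaternary centre.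

A convention is needed at this point: unless something else is named, an energy here is an electronic energy at ωB97M-V/def2-TZVP on geometries from B3LYP-D3(BJ)/def2-SVP in the gas phase, and a barrier is counted from the separated molecules. For this saddle point the calculation gives a barrier of 12.1 kcal/mol in electronic energy above the separated molecules at ωB97M-V/def2-TZVP//B3LYP-D3(BJ)/def2-SVP in the gas phase. On the height of the climb, the blind forecast of 10.5 kcal/mol for the barrier in electronic energy above the separated molecules at ωB97M-V/def2-TZVP//B3LYP-D3(BJ)/def2-SVP in the gas phase was 1.6 kcal/mol too low, which counts as a hit. The balance between the two sides is a reaction energy in electronic energy between the separate, relaxed molecules of the two sides at ωB97M-V/def2-TZVP//B3LYP-D3(BJ)/def2-SVP in the gas phase that comes to -48.6 kcal/mol. The blind forecast of -44.0 kcal/mol for the reaction energy in electronic energy between the separate, relaxed molecules of the two sides at ωB97M-V/def2-TZVP//B3LYP-D3(BJ)/def2-SVP in the gas phase was 4.6 kcal/mol too high.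

The starting point of the count is the next matter. With the other zero, the same saddle point has a barrier of 16.0 kcal/mol in electronic energy above the complex of the two partners at ωB97M-V/def2-TZVP//B3LYP-D3(BJ)/def2-SVP in the gas phase.

The level of theory comes next: keeping the structures of the saddle point and of the minima on both sides as B3LYP-D3(BJ)/def2-SVP gave them, the barrier in electronic energy above the separated molecules in the gas phase is 7.3 kcal/mol at B3LYP-D3(BJ)/def2-SVP, 7.6 kcal/mol at PBE0-D3(BJ)/def2-SVP, 12.0 kcal/mol at ωB97X-D/6-311+G(d,p), 13.7 kcal/mol at ωB97X-D/def2-TZVP and 12.1 kcal/mol at ωB97M-V/def2-TZVP. Against the geometry's own level, going from B3LYP-D3(BJ)/def2-SVP to ωB97X-D/def2-TZVP//B3LYP-D3(BJ)/def2-SVP, in electronic energy in the gas phase, raises the barrier, counted from the separated molecules, by 6.4 kcal/mol.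

The medium stands at the end. For acetonitrile, going from the gas phase to the SMD (solvation model based on density) continuum model of acetonitrile at B3LYP-D3(BJ)/def2-SVP, in electronic energy, moves the barrier, counted from the separated molecules, by 0.1 kcal/mol, which counts as about the same. For toluene, going from the gas phase to the SMD (solvation model based on density) continuum model of toluene at B3LYP-D3(BJ)/def2-SVP, in electronic energy, moves the barrier, counted from the separated molecules, by 0.3 kcal/mol, which counts as about the same.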